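Here is the step on the board, and we take our time over it: `C1CC1[C:7]#[N+:9][CH2-:4].C[N:8]=[CH2:2]>>C[N:8]1[CH2:4][N:9]=[C:7](C2CC2)[CH2:2]1`. On the left sits the first partner, `C1CC1[C:7]#[N+:9][CH2-:4]`, where C7 carries a cyclopropyl group and is joined by a triple bond to N9, which bears the positive formal charge. N9 also holds C4, a methylene end with the negative formal charge. The atoms C7, N9 and C4 make a chain, with the cyclopropyl group at one end and two hydrogens at the other. The other partner, `C[N:8]=[CH2:2]`, has a methyl group on N8, and N8 is joined by a double bond to C2, a methylene end.

On the right stands `C[N:8]1[CH2:4][N:9]=[C:7](C2CC2)[CH2:2]1`, one molecule made from both. The cyclopropyl group stays on C7 and the methyl group stays on N8. Walking round the new ring from N8 we pass C4, N9, C7 and C2, and then we are back at N8. This ring as drawn has five members, and the molecule carries no formal charges.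

As drawn, from left to right, this step is a 1,3-dipolar cycloaddition of a nitrile ylide to an imine.

Two bonds form, C7-C2 and C4-N8. On the drawing, C2-N8 drops to a single bond, and N9 and C7 end up joined by a double bond.

We fix our terms now, ahead of walking the path. The bond orders are of Wiberg's kind, in the IAO basis. The setting, unless another is named: electronic energy, B3LYP-D3(BJ)/def2-SVP, the gas phase, with a barrier measured from the complex of the two partners.

Where on the path does the transition state lie? The transition state comes at 44% of the stretch of the path in which the bonds change. How high does that saddle point stand? The climb comes out as an 8.5 kcal/mol barrier at B3LYP-D3(BJ)/def2-SVP in the gas phase, in electronic energy, above the complex of the two partners, and beside it stands a 9.6 kcal/mol barrier at ωB97M-V/def2-TZVP//B3LYP-D3(BJ)/def2-SVP in the gas phase, in electronic energy, above the complex of the two partners. How far have the two forming bonds come there, and is that early or late? Early or late is judged here by the bond orders: on average the two forming bonds have come 26% of their way at the transition state (early under 40%, late over 60%), which makes it early; the place on the way, in per cent of the stretch, is a second measure.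

Now we put our eye on C7-C2 and C4-N8: the point at 50% of the stretch of the path in which the bonds change has an electronic energy at B3LYP-D3(BJ)/def2-SVP in the gas phase of 8.1 kcal/mol above the complex of the two partners, with 2.23 Å for C7-C2 (bond order 0.37), 2.30 Å for C4-N8 (0.30).

Do C7-C2 and C4-N8 change together, or one after the other? Along the path C7-C2 and C4-N8 change together. Bond by bond, C7-C2 is half changed at 58% of the stretch of the path in which the bonds change, and C4-N8 is half changed at 62% of that stretch.

Now we return to C7-C2 and C4-N8: the point at 98% of the stretch of the path in which the bonds change has an electronic energy at B3LYP-D3(BJ)/def2-SVP in the gas phase of 43.7 kcal/mol below the complex of the two partners, with 1.69 Å for C7-C2 (bond order 0.92), 1.57 Å for C4-N8 (0.94).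

From the point at 98% of that stretch the energy has 14.6 kcal/mol yet to fall to the minimum at the product end of the path. The calculation gives a -58.3 kcal/mol reaction energy at B3LYP-D3(BJ)/def2-SVP in the gas phase, in electronic energy, between the minima at the two ends of the path.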